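The question is which bonds change in the step `C/[N+:5]([CH2-:1])=[CH:8]/C#N.C1[CH:6]=[CH:7]1>>C[N:5]1[CH2:1][C@H:7]2C[C@H:6]2[C@@H:8]1C#N`, and what barrier it has in two kinds of calculation. In the molecule `C/[N+:5]([CH2-:1])=[CH:8]/C#N`, N5 carries a methyl group and a formal positive charge, and a double bond joins it to C8, which bears one hydrogen and a cyano group. C1, the other carbon neighbour of N5 in the chain, is a methylene end with a formal negative charge. The double bond is drawn with the cyano group on the same side as C1 and the methyl group on the other side. The partner `C1[CH:6]=[CH:7]1` is a cyclopropene: a three-membered ring of C6, C7 and one methylene carbon, with a double bond between C6 and C7. C6 and C7 each bear one hydrogen and no other group.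

The step drawn here, read from left to right, is a 1,3-dipolar cycloaddition of an azomethine ylide to an alkene.

The carbons C8 and C1 of the ylide meet C6 and C7 of the alkene. C8-C6 forms, and C1-C7 forms in the same step. C6-C7 drops to a single bond, and so does N5-C8. The transition state of this step has the endo shape. In the product `C[N:5]1[CH2:1][C@H:7]2C[C@H:6]2[C@@H:8]1C#N`, N5, C1, C7, C6 and C8 make up a new ring of five atoms, and this ring shares C6 and C7 with the three-membered ring of the alkene. C8 now bears the cyano group, one hydrogen, N5 and C6; C1 bears two hydrogens, N5 and C7. N5 keeps its methyl group, and the formal charges on N5 and C1 are gone. The product is drawn with a defined configuration at C6, C7 and C8.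

Gas phase, electronic energies, barriers from the complex of the two partners; the geometries come from B3LYP-D3(BJ)/def2-SVP. Counted from the separated molecules this step's barrier at B3LYP/def2-SVP is 2.8 kcal/mol: the two first bind to a complex 0.3 kcal/mol below them, and it is from that complex that the climb to the saddle point starts; so the barriers here count from it. Keep basis-set superposition in mind: with a double-zeta basis, partners that sit close use each other's basis functions, so the complex and the saddle point both come out a few kcal/mol too low relative to the separated molecules. This step's barrier reads 3.1 kcal/mol at B3LYP/def2-SVP and 1.5 kcal/mol at B3LYP-D3(BJ)/def2-SVP, a move by -1.6 kcal/mol. Eight of ten of the 308 steps of its class computed alike show a move between -3.2 kcal/mol and -1.3 kcal/mol, with a median of -2.1 kcal/mol: this step lies inside that span. A next step of this class computed alike: its barrier at B3LYP/def2-SVP plus the class's median, give or take 1.1 kcal/mol, is what to expect at B3LYP-D3(BJ)/def2-SVP: it held in eight of ten or more of these steps. On this step itself 3.1 kcal/mol with the median added gives 1.0 kcal/mol, 0.5 kcal/mol from the 1.5 kcal/mol at B3LYP-D3(BJ)/def2-SVP: within that allowance; with nothing added the two barriers lie 1.6 kcal/mol apart; this step is one of the 308 steps counted.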